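`CC(C)/[CH:9]=[S+:6]/[O-:8].CC(C)O[CH:3]=[CH2:1]`

The ring in which the bonds change at the saddle point has five atoms, C9, S6, O8, C3 and C1, and the step that passes through it is drawn as `CC(C)/[CH:9]=[S+:6]/[O-:8].CC(C)O[CH:3]=[CH2:1]>>CC(C)O[C@H:3]1[O:8][S:6][C@H:9](C(C)C)[CH2:1]1`. Take the left side of the arrow. One reactant offers a chain of three atoms: C9 bears a hydrogen and an isopropyl group and is doubly bonded to S6, and S6 is singly bonded to O8, with a formal positive charge on S6 and a formal negative charge on O8. The other reactant offers two carbons joined by a double bond: C1 is a methylene end, and C3 bears one hydrogen and the oxygen of an isopropoxy group. The ends of the chain are C9 and O8, the ends of the double bond are C1 and C3, and the product as drawn says which end meets which. C9 is bonded to C1, and O8 is bonded to C3. Two bonds therefore form: C9-C1 forms on one side and O8-C3 forms on the other. In the same step C9-S6 drops to a single bond and C1-C3 drops to a single bond. S6-O8 is drawn single on both sides of the arrow. The product is a saturated ring of five members and bears no formal charge. In it C1 is the methylene between C3 and C9, C3 bears two oxygens, the isopropoxy oxygen and O8, and C9 bears S6 and the isopropyl group. Both C3 and C9 are stereocentres as drawn, each with its one hydrogen. The saddle point on this path is the exo one. The drawings give the connectivity and the bonds that change; the height of the barrier lies outside what they show, and that question goes to the calculation.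

Energies are electronic, at B3LYP-D3(BJ)/def2-SVP; the barrier is counted from the complex of the two partners; each number in a solvent rests on single points at the gas-phase geometries and is set against the gas phase; 0.5 kcal/mol or less counts as about the same. For this exo saddle point the calculation finds a barrier of 11.9 kcal/mol in the gas phase. In the conductor-like model acetonitrile lowers the barrier by 0.5 kcal/mol and toluene lowers it by 0.2 kcal/mol: both count as about the same as in the gas phase. In SMD acetonitrile lowers the barrier by 0.6 kcal/mol and toluene lowers it by 0.4 kcal/mol: the second counts as about the same as in the gas phase. For each solvent the two continuum models, the conductor-like one and SMD, give barriers within 0.5 kcal/mol of each other. The charges are IAO charges. The labelled atoms are C9, S6 and O8 of the three-atom chain and C1 and C3 of the carbon-carbon double bond, and at them C9-C1 forms, O8-C3 forms, C9-S6 drops to a single bond and C1-C3 drops to a single bond. Signs aside, the labelled atoms bear 0.31 e less charge at the transition state than at the reactant end of the path. Of every 100 steps computed alike whose labelled atoms bear over 0.10 e less charge, signs aside, at the transition state, acetonitrile in the conductor-like model lowers the barrier in 31, leaves it about the same in 35 and raises it in 34: this step is one of the 35 with about the same barrier; in SMD acetonitrile lowers this step's barrier. With the geometries unchanged, a better level, ωB97M-V/def2-TZVP, gives this step a gas-phase barrier of 19.8 kcal/mol.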